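What can be read off the drawing before anything is computed? The step is `C[c:6]1nc[cH:7][n:4][n:5]1.CO[C:1]#[CH:3]>>CO[c:1]1[cH:7]cn[c:6](C)[cH:3]1.[N:4]#[N:5]`. Partner A is `C[c:6]1nc[cH:7][n:4][n:5]1`, which bears N4, N5, C6 and C7, and partner B is `[CH:3]#[C:1]OC`, which bears C1 and C3. The methyl group stands on C6, which is also bonded to N5 and to an unlabelled ring nitrogen. C7 bears a hydrogen and is bonded to N4. On partner B, the methoxy group stands on C1 and a hydrogen on C3. Two bonds form: C6-C3 joins the hydrogen-bearing end of the triple bond to the methyl-bearing ring carbon, and C7-C1 joins the methoxy-bearing end to the ring carbon with the hydrogen. Two bonds break, C6-N5 and N4-C7, and N4 and N5 leave as dinitrogen.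

The step drawn here, read from left to right, is a Diels-Alder reaction of a triazine or pyridazine with an alkyne in which dinitrogen leaves in the same kinetic step. From the saddle point the path followed at this level leads down to the aromatic ring and dinitrogen and passes the bicyclic adduct's geometry without stopping at a minimum.

What has to be known next? Do the two new bonds advance evenly? Do the ring bonds give way while those form, or once they stand? The saddle point, marked by a single imaginary frequency of 506i cm-1, has lengths of 2.22 Å for C6-C3 and 2.15 Å for C7-C1 and 1.39 Å for C6-N5 and 1.38 Å for N4-C7 at the transition state. The bonds that break start from C6-N5 at 1.34 Å at the reactant end of the path and N4-C7 at 1.33 Å. The new bonds end at C6-C3 at 1.41 Å at the product end of the path and C7-C1 at 1.40 Å.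

How much of each change has happened at the saddle point? The bond orders are of Wiberg's kind, in the IAO basis and the charges are IAO charges, at B3LYP-D3(BJ)/def2-SVP. C6-C3 stands at 22% of its change in bond order at the transition state, and C7-C1 stands at 24% of its change in bond order. C6-N5 stands at 15% of its change in bond order, and N4-C7 stands at 15% of its change in bond order. Of the new bonds, at the transition state, C7-C1 and C6-C3 are about equally far along. As for the sequence, along the path C6-N5 lags behind C6-C3, and along the path C7-C1 changes before N4-C7. Where between the two ends does this saddle point lie? On average the four forming and breaking bonds stand at 19% of their change in bond order at the transition state, and the transition state is early. What does the whole path look like? The path runs in two stages through a single transition state, with no minimum between them.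

How high is the climb to it? Unless the sentence names something else, read every energy as enthalpy at ωB97M-V/def2-TZVP on geometries from B3LYP-D3(BJ)/def2-SVP in the gas phase and every barrier as measured from the complex of the two partners. The calculation gives a barrier of 26.2 kcal/mol above the complex of the two partners, in enthalpy at ωB97M-V/def2-TZVP//B3LYP-D3(BJ)/def2-SVP in the gas phase.

Which partner gives electrons? The gap from the HOMO of partner A to the LUMO of partner B at B3LYP-D3(BJ)/def2-SVP, 7.7 eV, is larger than the gap from the HOMO of partner B to the LUMO of partner A at B3LYP-D3(BJ)/def2-SVP, 4.5 eV. The saddle point carries a net charge of -0.02 e on partner A at the transition state and a net charge of 0.02 e on partner B at the transition state.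

What does it cost to bend each partner into shape? The electronic distortion energy of partner B at B3LYP-D3(BJ)/def2-SVP in the gas phase, 13.2 kcal/mol, is smaller than that of partner A, 20.1 kcal/mol. The 20.1 kcal/mol of electronic energy to distort partner A, the 13.2 kcal/mol of electronic energy to distort partner B and the electronic interaction energy of -14.0 kcal/mol between them add up to the barrier of 19.3 kcal/mol in electronic energy above the separated molecules at B3LYP-D3(BJ)/def2-SVP in the gas phase.

And where does the step end? The step ends with a reaction energy of -106.9 kcal/mol between the minima at the two ends of the path, in enthalpy at ωB97M-V/def2-TZVP//B3LYP-D3(BJ)/def2-SVP in the gas phase.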